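The forecaster thought of electrons before anything else: one molecule would be rich in them and the other poor. I write the step down so that I can test that thought against the drawing.

`C/[N+:4]([CH2-:9])=[CH:5]/C.c1coc([C:2]#[CH:7])n1>>C[N:4]1[CH2:9][C:2](c2ncco2)=[CH:7][C@@H:5]1C`

As drawn, from left to right, this step is a 1,3-dipolar cycloaddition of an azomethine ylide to an alkyne.

Partner A is `[CH2-:9]/[N+:4](C)=[CH:5]\C`, which bears N4, C5 and C9, and partner B is `[CH:7]#[C:2]c1ncco1`, which bears C2 and C7.

I read the drawing atom by atom. Partner A has a methyl group on N4 and another on C5. C9 is a bare methylene end with the formal negative charge, and N4 has the formal positive one. Partner B has an oxazole ring on C2, and C7 is the terminal alkyne carbon. Two bonds form: C5-C7 and C9-C2. C5-N4 drops to a single bond. C7-C2 goes from triple to double. I count the new ring: N4, C5, C7, C2, C9. That makes five atoms.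

Now I go back to the forecaster's line of thought. With only methyl groups on partner A, the forecaster expected a high-lying occupied orbital there. The forecaster reasoned that the oxazole ring would lower the empty orbital of partner B. Partner A should then donate into partner B. A pairing of that kind would be fast, the forecaster argued, so a low barrier was guessed. The forecaster reasoned that the empty orbital of partner B would lean toward C7. Conjugation with the oxazole ring should take coefficient away from C2. The forecaster concluded that C5-C7 should be the shorter of the two forming bonds. C9-C2 would lag behind it, with both still long at the saddle point. The forecaster assumed a strongly exothermic step. With that and a low barrier, the saddle point should be early.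

That is the whole forecast, and I set it aside. I turn to the calculation and start with the saddle point itself. It has a single imaginary frequency of 249i cm-1. Along the path the bonds change in one stage.

I take the bond at C7 now. I fix its end point: the path closes with C5-C7 at 1.50 Å at the product end of the path. The optimised saddle point has C5-C7 at 2.37 Å at the transition state. The forecast of 2.20 Å for C5-C7 came out 0.17 Å too short.

The other new bond comes next, and I treat it the same way. Here the path closes with C9-C2 at 1.51 Å at the product end of the path. The structure at the saddle point carries C9-C2 at 2.69 Å at the transition state. The forecast of 2.38 Å for C9-C2 came out 0.31 Å too short.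

What does the imaginary mode stretch? C5-C7 makes up 72% of the stretching of the two forming bonds in the imaginary mode, and C9-C2 makes up 28% of the stretching of the two forming bonds in the imaginary mode.

Geometry is done, so I move to energy. What follows is electronic energy at ωB97M-V/def2-TZVP on geometries from B3LYP-D3(BJ)/def2-SVP in the gas phase, with each barrier counted from the complex of the two partners, wherever nothing else is named.

I price the bending of each molecule separately. Partner A asks for 5.2 kcal/mol of electronic energy to distort partner A into its transition-state shape at B3LYP-D3(BJ)/def2-SVP in the gas phase. Partner B asks for 4.8 kcal/mol of electronic energy to distort partner B into its transition-state shape at B3LYP-D3(BJ)/def2-SVP in the gas phase. Against that bending stands an electronic interaction energy of -15.5 kcal/mol between the two distorted partners at the transition state at B3LYP-D3(BJ)/def2-SVP in the gas phase.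

What about the frontier orbitals? The gap from the HOMO of partner A to the LUMO of partner B at B3LYP-D3(BJ)/def2-SVP, 2.7 eV, is smaller than the gap from the HOMO of partner B to the LUMO of partner A at B3LYP-D3(BJ)/def2-SVP, 7.0 eV.

I want both ends of the step in hand before the pass. The computed step comes to a -84.8 kcal/mol reaction energy at ωB97M-V/def2-TZVP//B3LYP-D3(BJ)/def2-SVP in the gas phase, in electronic energy, between the minima at the two ends of the path.

Now the pass itself. The two partners have to cross a barrier of 4.1 kcal/mol at ωB97M-V/def2-TZVP//B3LYP-D3(BJ)/def2-SVP in the gas phase, in electronic energy, above the complex of the two partners. The blind forecast of 10.0 kcal/mol for the barrier in electronic energy above the complex of the two partners at ωB97M-V/def2-TZVP//B3LYP-D3(BJ)/def2-SVP in the gas phase came out 5.9 kcal/mol too high.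

One question remains, and it needs a definition. By bond order is meant the Wiberg bond order in the IAO basis, by charge the IAO charge, at B3LYP-D3(BJ)/def2-SVP.

I look at the electrons at the saddle point. Partner A has given up 0.23 e of charge at the transition state, and partner B has taken up 0.23 e of charge at the transition state.

Then the bonds, one group at a time. The two new ones stand at a bond order of 0.25 for C5-C7 at the transition state and a bond order of 0.14 for C9-C2. The bonds already present carry a bond order of 1.30 for C5-N4, a bond order of 2.57 for C7-C2 and a bond order of 1.38 for C9-N4.

I measure the new bonds against their end points. C5-C7 has covered 22% of the way to its product bond order, and C9-C2 has covered 13% of the way to its product bond order. The two forming bonds have made 17% of their change in bond order on average. The blind forecast that the transition state would be early holds: the saddle point is early.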